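Which bonds have to be made and which broken in `[CH2:9]=[N+:8]=[N-:7].CN(C)[C:6]#[N:3]>>CN(C)[C:6]1=[N:3][N:7]=[N:8][CH2:9]1`? The step drawn here, read from left to right, is a 1,3-dipolar cycloaddition of a diazo compound to a nitrile. Two bonds have to be made, C9-C6 and N7-N3, and you will find none that is lost outright. What are the partners? On the left stands `[CH2:9]=[N+:8]=[N-:7]`, diazomethane. Its C9 is a methylene end with two hydrogens, doubly bonded to N8, and N8 carries the formal positive charge. N8 is doubly bonded in turn to the terminal N7, which carries the formal negative charge. The other partner is `CN(C)[C:6]#[N:3]`, dimethylcyanamide. Its C6 is the nitrile carbon, triply bonded to N3, and C6 also bears a dimethylamino group, whose nitrogen holds two methyl groups. N3 and N7 bear no substituent at all. Where do the new bonds go? C9, the carbon end of the diazo unit, attaches to C6, and N7, its nitrogen end, attaches to N3. What happens to the old bonds? C9-N8 drops to a single bond. C6-N3, a triple bond on the left, drops to a double bond. N8-N7 is drawn as a double bond on both sides of the arrow. At the saddle point the reacting atoms form a ring of five atoms. The product `CN(C)[C:6]1=[N:3][N:7]=[N:8][CH2:9]1` is a ring of five atoms with no formal charge left: C6 bears the dimethylamino group, and C9, still a methylene carbon with its two hydrogens, is now bonded to C6 and N8. Electronic energies in the gas phase, barriers from the separated molecules; both levels on geometries from B3LYP-D3(BJ)/def2-SVP. -1.7 kcal/mol: by so much this step's barrier moves from M06-2X/def2-TZVP, 22.9 kcal/mol, to ωB97M-V/def2-TZVP, 21.2 kcal/mol. For that change the class's median is -1.8 kcal/mol over 47 steps computed alike; eight of ten lie between -2.9 kcal/mol and -1.0 kcal/mol; this step lies inside that span. In eight of ten or more of these steps the class's median, added to the barrier at M06-2X/def2-TZVP, gave the barrier at ωB97M-V/def2-TZVP to within 1.1 kcal/mol: on a next step of the class computed alike allow for that much. For this step too the sum came within the allowance: 21.1 kcal/mol, 0.1 kcal/mol from its barrier at ωB97M-V/def2-TZVP; taken as it is, the barrier at M06-2X/def2-TZVP misses that at ωB97M-V/def2-TZVP by 1.7 kcal/mol; this step is one of the 47 steps counted.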